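Start with the groups on and next to the reacting atoms, as the drawing shows them: `C[C:4](=[O:8])/[CH:7]=[C:9](/c1ccccn1)[CH3:6]>>C/[C:4]([OH:8])=[CH:7]/[C:9](c1ccccn1)=[CH2:6]`. As drawn, from left to right, this step is a [1,5] sigmatropic shift of hydrogen from a methyl group, cis to the carbonyl group, to the oxygen of an enone or enal, giving a dienol. What is the molecule on the left? You are looking at an enone: C4 carries the carbonyl oxygen O8 and a methyl group, and it is joined to C7, a vinylic carbon with one hydrogen. C7 is double-bonded to C9, and C9 bears two groups: a pyridine ring, attached through the ring carbon next to the nitrogen, and the methyl carbon C6, which holds H6. And on the right? You have a dienol: O8 now carries the former H6 as a hydroxyl group on C4. What sits at C6 on that side? Two hydrogens, with C9 as its one carbon partner, which makes C6 a terminal methylene carbon. Which bonds are new, and which are gone? H6 passes from C6 to O8: H6-O8 forms and H6-C6 breaks. Now turn to the carbon and oxygen framework. C6-C9 rises to a double bond, and C7-C4 rises to a double bond. C9-C7 drops to a single bond, and C4-O8 drops to a single bond. The comparison is of electronic energies in the gas phase; one set of geometries, optimised at B3LYP-D3(BJ)/def2-SVP, serves both levels; a reaction energy is the difference between the reactant and the product, each at its lowest located minimum. From M06-2X/def2-TZVP to ωB97M-V/def2-TZVP this step's reaction energy goes from 5.6 kcal/mol to 7.4 kcal/mol: the reaction energy shifts by +1.8 kcal/mol. In this class, with 153 steps counted, the shift has its median at +1.8 kcal/mol; +1.5 kcal/mol to +2.0 kcal/mol holds eight of ten; this step, one of those counted, lies inside that span. For a further step in this class, the class's rule gives that step's reaction energy at ωB97M-V/def2-TZVP as the one at M06-2X/def2-TZVP plus 1.8 kcal/mol; 0.3 kcal/mol is the margin, as far as that span reaches from the median; what the margin covers is the shift's spread among the counted steps, not the error of either level. Worked on this step, 5.6 kcal/mol plus 1.8 kcal/mol makes 7.4 kcal/mol: the value at ωB97M-V/def2-TZVP, to the tenth.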